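`C[C:9]1=[CH:6][CH:8]=[CH:5]C1.O=C[C:4](F)=[CH2:3]`

Six atoms carry the change here: C9, C6, C8 and C5 of the diene `C[C:9]1=[CH:6][CH:8]=[CH:5]C1`, and C4 and C3 of its partner `O=C[C:4](F)=[CH2:3]`. At the saddle point these reacting atoms form a ring of six atoms, in the exo arrangement, with the aldehyde's carbonyl group s-cis to the C3-C4 double bond. What do the drawn structures require? C9-C3 forms and C5-C4 forms. C6-C8 rises to a double bond. C9-C6 drops to a single bond, C8-C5 drops to a single bond, and C3-C4 drops to a single bond. C9 bears the methyl group. C4 bears the fluorine atom and the aldehyde group. The result is the bicyclic product `C[C@]12C=C[C@H](C1)[C@](F)(C=O)C2`.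

The saddle point and the minima on both sides were optimised at B3LYP-D3(BJ)/def2-SVP, and each of the other levels is a single point on those structures. A sceptic has to ask what a barrier means before quoting one. The convention comes at this point: what follows is electronic energy at B3LYP-D3(BJ)/def2-SVP in the gas phase wherever nothing else is named, with each barrier counted from the separated molecules.

How far does the number depend on the level that is named with it? Which way does each change of level take it, and by how much? The same method without its dispersion term is the nearest name to try, and the calculation finds that going from B3LYP-D3(BJ)/def2-SVP to B3LYP/def2-SVP//B3LYP-D3(BJ)/def2-SVP, in electronic energy in the gas phase, raises the barrier, counted from the separated molecules, by 9.6 kcal/mol. What does the triple-zeta basis set do under the unchanged method? Here going from B3LYP-D3(BJ)/def2-SVP to B3LYP-D3(BJ)/def2-TZVP//B3LYP-D3(BJ)/def2-SVP, in electronic energy in the gas phase, raises the barrier, counted from the separated molecules, by 4.1 kcal/mol. Next in line is a level that differs in both parts of its name, where going from B3LYP-D3(BJ)/def2-SVP to M06-2X/6-31G(d)//B3LYP-D3(BJ)/def2-SVP, in electronic energy in the gas phase, raises the barrier, counted from the separated molecules, by 2.5 kcal/mol. For the remaining level, going from B3LYP-D3(BJ)/def2-SVP to PBE0-D3(BJ)/def2-TZVP//B3LYP-D3(BJ)/def2-SVP, in electronic energy in the gas phase, moves the barrier, counted from the separated molecules, by 0.6 kcal/mol, which counts as about the same.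

Shifts alone give no height, and the starting value is still missing. How high does the saddle point stand at each of these levels? In the same order of names, keeping the structures of the saddle point and of the minima on both sides as B3LYP-D3(BJ)/def2-SVP gave them, the barrier in electronic energy above the separated molecules in the gas phase is 5.0 kcal/mol at B3LYP-D3(BJ)/def2-SVP, 14.6 kcal/mol at B3LYP/def2-SVP, 9.0 kcal/mol at B3LYP-D3(BJ)/def2-TZVP, 7.4 kcal/mol at M06-2X/6-31G(d) and 5.6 kcal/mol at PBE0-D3(BJ)/def2-TZVP.

What of the energy from reactants to product? The geometry's own level yields a reaction energy of -28.6 kcal/mol in electronic energy between the separate, relaxed molecules of the two sides at B3LYP-D3(BJ)/def2-SVP in the gas phase. Dropping the dispersion term leaves a reaction energy of -19.8 kcal/mol in electronic energy between the separate, relaxed molecules of the two sides at B3LYP/def2-SVP//B3LYP-D3(BJ)/def2-SVP in the gas phase. The triple-zeta single point comes out as a reaction energy of -22.0 kcal/mol in electronic energy between the separate, relaxed molecules of the two sides at B3LYP-D3(BJ)/def2-TZVP//B3LYP-D3(BJ)/def2-SVP in the gas phase. The fourth level has a reaction energy of -35.1 kcal/mol in electronic energy between the separate, relaxed molecules of the two sides at M06-2X/6-31G(d)//B3LYP-D3(BJ)/def2-SVP in the gas phase. The remaining single point returns a reaction energy of -32.9 kcal/mol in electronic energy between the separate, relaxed molecules of the two sides at PBE0-D3(BJ)/def2-TZVP//B3LYP-D3(BJ)/def2-SVP in the gas phase.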